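How high is the barrier of the step below at several levels of theory, all on one set of structures, and how far does each value lie from the value at the level of those structures?

In `C[C:2]1=[N+:1]([O-:8])CCC1`, a five-membered ring, C2 carries a methyl group and is double-bonded to N1, and N1 carries O8, which has the formal negative charge. In `C[C:3](C(F)(F)F)=[CH2:6]`, C3 carries a methyl group and the trifluoromethyl group and is double-bonded to the methylene end C6. The whole step reads `C[C:2]1=[N+:1]([O-:8])CCC1.C[C:3](C(F)(F)F)=[CH2:6]>>C[C@@:2]12CCC[N:1]1[O:8][C@@:3](C)(C(F)(F)F)[CH2:6]2`. As drawn, from left to right, this step is a 1,3-dipolar cycloaddition of a nitrone to an alkene. Two bonds form, C2-C6 and O8-C3. C2-N1 drops to a single bond, and C6-C3 drops to a single bond. At the saddle point the reacting atoms form a ring of five atoms, and this saddle point is the endo one. Endo and exo go by the alkene's methyl group here, and not by its trifluoromethyl group.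

The saddle point and the minima on both sides were optimised at B3LYP-D3(BJ)/def2-SVP, and every other level is a single point on those geometries. What does each level give for the climb, and how far apart do the values lie? Energies are given in electronic energy at B3LYP-D3(BJ)/def2-SVP in the gas phase and a barrier is counted from the separated molecules, unless something else is named. The reference value is a barrier of 7.8 kcal/mol in electronic energy above the separated molecules at B3LYP-D3(BJ)/def2-SVP in the gas phase. Three of the other levels share one functional and differ in basis set. The first of them brings a barrier of 8.8 kcal/mol in electronic energy above the separated molecules at M06-2X/6-31G(d)//B3LYP-D3(BJ)/def2-SVP in the gas phase. The second brings a barrier of 12.1 kcal/mol in electronic energy above the separated molecules at M06-2X/6-311+G(d,p)//B3LYP-D3(BJ)/def2-SVP in the gas phase. The third brings a barrier of 15.2 kcal/mol in electronic energy above the separated molecules at M06-2X/def2-TZVP//B3LYP-D3(BJ)/def2-SVP in the gas phase. The remaining level, with a functional of its own, brings a barrier of 9.6 kcal/mol in electronic energy above the separated molecules at ωB97X-D/def2-SVP//B3LYP-D3(BJ)/def2-SVP in the gas phase.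

Now the reaction energies, in the same order. The reference here is a -26.5 kcal/mol reaction energy in electronic energy between the separate, relaxed molecules of the two sides at B3LYP-D3(BJ)/def2-SVP in the gas phase. The first single point yields a -38.1 kcal/mol reaction energy in electronic energy between the separate, relaxed molecules of the two sides at M06-2X/6-31G(d)//B3LYP-D3(BJ)/def2-SVP in the gas phase. Next comes a -32.4 kcal/mol reaction energy in electronic energy between the separate, relaxed molecules of the two sides at M06-2X/6-311+G(d,p)//B3LYP-D3(BJ)/def2-SVP in the gas phase. The third single point yields a -29.4 kcal/mol reaction energy in electronic energy between the separate, relaxed molecules of the two sides at M06-2X/def2-TZVP//B3LYP-D3(BJ)/def2-SVP in the gas phase. The last entry is a -33.5 kcal/mol reaction energy in electronic energy between the separate, relaxed molecules of the two sides at ωB97X-D/def2-SVP//B3LYP-D3(BJ)/def2-SVP in the gas phase.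

What remains is the distance of each barrier from the reference value. Taking the levels in the same order, from B3LYP-D3(BJ)/def2-SVP to M06-2X/6-31G(d)//B3LYP-D3(BJ)/def2-SVP the barrier, counted from the separated molecules, moves by 1.0 kcal/mol: the two values count as about the same; both barriers are in electronic energy in the gas phase. Next, from B3LYP-D3(BJ)/def2-SVP to M06-2X/6-311+G(d,p)//B3LYP-D3(BJ)/def2-SVP the barrier, counted from the separated molecules, rises by 4.3 kcal/mol; both barriers are in electronic energy in the gas phase. With the third basis set, from B3LYP-D3(BJ)/def2-SVP to M06-2X/def2-TZVP//B3LYP-D3(BJ)/def2-SVP the barrier, counted from the separated molecules, rises by 7.4 kcal/mol; both barriers are in electronic energy in the gas phase. Finally, from B3LYP-D3(BJ)/def2-SVP to ωB97X-D/def2-SVP//B3LYP-D3(BJ)/def2-SVP the barrier, counted from the separated molecules, rises by 1.8 kcal/mol; both barriers are in electronic energy in the gas phase.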